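We start at the whiteboard with what sits on the reacting atoms, and here is the step as drawn: `[CH:7]#[N+:6][NH-:8].CC(=O)OCC[C:2]#[CH:9]>>CC(=O)OCC[c:2]1[cH:7][n:6][nH:8][cH:9]1`. On the left partner, C7 is triply bonded to N6 and carries one hydrogen. N8 also carries one hydrogen. N6 bears a formal positive charge and N8 a formal negative charge. On the right partner, C2 and C9 share a triple bond. C9 carries one hydrogen, and C2 carries the chain: two methylene groups, then the oxygen of the ester group. That chain is the one substituent we can see near the reacting atoms. We draw two new bonds, C7-C2 and N8-C9, and the ring that closes holds five atoms: C2, C7, N6, N8 and C9.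

The step drawn here, read from left to right, is a 1,3-dipolar cycloaddition of a nitrile imine to an alkyne.

Before any numbers, we hear out a forecaster who saw none. The forecaster judged the alkyne essentially unactivated. The forecaster reasoned that the saturated chain on C2 would act as a weak donor with no conjugation. The forecaster thought that nothing on the dipole would stabilize it or obstruct the approach. It inferred its barrier from these two features. For the whole step, the forecaster argued that two pi bonds would be traded for two new single bonds. It reasoned that a high-energy dipole with formal charges would be consumed, and that the product ring would bring extra stabilization. It inferred its reaction energy from these changes.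

Now we need an energy, so we agree on terms: unless something else is named, barriers are counted from the separated molecules and given in electronic energy, in the gas phase, at ωB97M-V/def2-TZVP//B3LYP-D3(BJ)/def2-SVP. For the climb to the saddle point, the calculation arrives at a barrier that comes to 10.1 kcal/mol in electronic energy above the separated molecules at ωB97M-V/def2-TZVP//B3LYP-D3(BJ)/def2-SVP in the gas phase. The blind forecast of 14.0 kcal/mol for the barrier in electronic energy above the separated molecules at ωB97M-V/def2-TZVP//B3LYP-D3(BJ)/def2-SVP in the gas phase proved 3.9 kcal/mol too high.

Next we ask how much of that figure belongs to the method. Level after level on the same structures (the saddle point and the minima on both sides, from B3LYP-D3(BJ)/def2-SVP), the barrier in electronic energy above the separated molecules in the gas phase reads 7.2 kcal/mol at B3LYP-D3(BJ)/def2-SVP, 11.7 kcal/mol at M06-2X/def2-TZVP, 8.3 kcal/mol at PBE0-D3(BJ)/def2-TZVP, 10.5 kcal/mol at ωB97X-D/6-311+G(d,p) and 10.1 kcal/mol at ωB97M-V/def2-TZVP. We now take the level that produced the geometries as our reference. First, set against B3LYP-D3(BJ)/def2-SVP, M06-2X/def2-TZVP//B3LYP-D3(BJ)/def2-SVP raises the barrier, counted from the separated molecules, by 4.5 kcal/mol; both barriers are in electronic energy in the gas phase. Then, set against B3LYP-D3(BJ)/def2-SVP, ωB97X-D/6-311+G(d,p)//B3LYP-D3(BJ)/def2-SVP raises the barrier, counted from the separated molecules, by 3.3 kcal/mol; both barriers are in electronic energy in the gas phase. Third, set against B3LYP-D3(BJ)/def2-SVP, PBE0-D3(BJ)/def2-TZVP//B3LYP-D3(BJ)/def2-SVP raises the barrier, counted from the separated molecules, by 1.1 kcal/mol; both barriers are in electronic energy in the gas phase.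

Two continuum media remain on our board. For the first, going from the gas phase to a conductor-like polarizable continuum model of acetonitrile at B3LYP-D3(BJ)/def2-SVP, in electronic energy, raises the barrier, counted from the separated molecules, by 1.8 kcal/mol. Turning to the second, going from the gas phase to the SMD (solvation model based on density) continuum model of toluene at B3LYP-D3(BJ)/def2-SVP, in electronic energy, moves the barrier, counted from the separated molecules, by 0.4 kcal/mol: the two values count as about the same.

Where does the step lead? The path ends on a -104.5 kcal/mol reaction energy in electronic energy between the minima at the two ends of the path at ωB97M-V/def2-TZVP//B3LYP-D3(BJ)/def2-SVP in the gas phase. We also note a -102.2 kcal/mol reaction energy in electronic energy between the minima at the two ends of the path at B3LYP-D3(BJ)/def2-SVP in the gas phase. The balance closes with a -110.1 kcal/mol reaction energy in electronic energy between the separate, relaxed molecules of the two sides at ωB97M-V/def2-TZVP//B3LYP-D3(BJ)/def2-SVP in the gas phase. The blind forecast of -80.0 kcal/mol for the reaction energy in electronic energy between the separate, relaxed molecules of the two sides at ωB97M-V/def2-TZVP//B3LYP-D3(BJ)/def2-SVP in the gas phase proved 30.1 kcal/mol too high.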